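A: Start with what the forecaster had in hand: the structures, the bonds that change, the level, the medium and what was asked. It saw no number of the calculation.

B: What do the structures offer?

A: The reactant is `C[C@@]1(S(C)(=O)=O)C[C@H:3]2[N:4]=[N:1][C@:6]1(C)[N:2]=[N:5]2`, a bicyclic cage. Its bridgeheads are C3, which carries a hydrogen, and C6, which carries a methyl group. Three bridges join them: one nitrogen-nitrogen double bond through N5 and N2, another through N1 and N4, and a two-carbon bridge made of a methylene group and a quaternary carbon bearing a methyl group and a methylsulfonyl group.

B: And what has to happen to that cage?

A: C6-N1 and N4-C3 break. N1-N4 rises to a triple bond and leaves as `N#N`. C6-N2 and C3-N5 each rise to a double bond, and N5-N2 drops to a single bond. What stays behind is the six-membered ring of `CC1=NN=CC[C@@]1(C)S(C)(=O)=O`.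

B: What did the forecaster make of that?

A: The forecaster judged that the driving force would be enormous, since the departing molecule would carry an extremely stable triple bond.

B: Where would that put the saddle point?

A: The forecaster concluded that the transition state would come early. It expected the two breaking bonds to stretch only modestly beyond their reactant lengths before the system would tip toward products.

B: And the height of the climb?

A: The forecaster reasoned that cycloreversions of this type should be fast, and it guessed a barrier from that.

B: Did it commit to lengths as well?

A: It guessed a length for each breaking bond at the saddle, and it expected both to stay well short of full separation.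

B: Then take the geometry. What is there at the top of the path?

A: The calculation locates a saddle point with a single imaginary frequency of 513i cm-1. Along the path, one breaking bond opens with a C6-N1 distance of 1.50 Å at the reactant end of the path and arrives at a C6-N1 distance of 1.84 Å at the transition state. The forecast of 1.97 Å for C6-N1 is 0.13 Å longer than the calculated value and counts as a hit.

B: And its partner?

A: Here the path opens with an N4-C3 distance of 1.48 Å at the reactant end of the path and arrives at an N4-C3 distance of 1.76 Å at the transition state. The forecast of 1.92 Å for N4-C3 is 0.16 Å longer than the calculated value.

B: How do the two share the motion over the saddle?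

A: C6-N1 makes up 46% of the stretching of the two breaking bonds in the imaginary mode, and N4-C3 makes up 54% of the stretching of the two breaking bonds in the imaginary mode.

B: Now the energies. What is the convention?

A: Unless something else is named, an energy here is an electronic energy at ωB97M-V/def2-TZVP on geometries from B3LYP-D3(BJ)/def2-SVP in the gas phase, and a barrier is counted from the minimum at the reactant end of the path. The step as a whole has a reaction energy of -40.6 kcal/mol in electronic energy between the minima at the two ends of the path at ωB97M-V/def2-TZVP//B3LYP-D3(BJ)/def2-SVP in the gas phase.

B: Does a polar continuum change the climb?

A: Going from the gas phase to the SMD (solvation model based on density) continuum model of acetonitrile at B3LYP-D3(BJ)/def2-SVP, in electronic energy, moves the barrier, counted from the reactant at its lowest located minimum, by 0.7 kcal/mol, which counts as about the same.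

B: And a nonpolar one?

A: Going from the gas phase to the SMD (solvation model based on density) continuum model of toluene at B3LYP-D3(BJ)/def2-SVP, in electronic energy, moves the barrier, counted from the reactant at its lowest located minimum, by 0.4 kcal/mol, which counts as about the same.

B: What about the choice of method?

A: With the saddle point and the minima on both sides kept as optimised at B3LYP-D3(BJ)/def2-SVP, the barrier in electronic energy above the minimum at the reactant end of the path in the gas phase comes to 7.3 kcal/mol at B3LYP-D3(BJ)/def2-SVP, 7.0 kcal/mol at B3LYP/6-31G(d), 7.3 kcal/mol at B3LYP-D3(BJ)/6-31G(d), 10.6 kcal/mol at ωB97X-D/6-311+G(d,p) and 10.5 kcal/mol at ωB97M-V/def2-TZVP. The blind forecast of 21.0 kcal/mol for the barrier in electronic energy above the minimum at the reactant end of the path at ωB97M-V/def2-TZVP//B3LYP-D3(BJ)/def2-SVP in the gas phase lies 10.5 kcal/mol over the calculated value.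

B: That leaves the look of the saddle point. What does the bonding there say?

A: The charges are IAO charges and the bond orders are of Wiberg's kind, in the IAO basis, at B3LYP-D3(BJ)/def2-SVP. The breaking bonds show a C6-N1 bond order of 0.54 at the transition state and an N4-C3 bond order of 0.61. Inside the ring the saddle point has a C6-N2 bond order of 1.24, a C3-N5 bond order of 1.24 and an N5-N2 bond order of 1.56. The departing unit has an N1-N4 bond order of 2.32.

B: How far along is that?

A: C6-N1 has made 42% of its change in bond order, and N4-C3 has made 37% of its change in bond order. The two breaking bonds have made 39% of their change in bond order on average. Along the path the bonds change in one stage. The blind forecast that the transition state would be early holds: the transition state is early.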